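In `C/[N:8]=[CH:9]\[C:6](=[O:3])[NH:2]O>>C[N:8]([CH:9]=[C:6]=[O:3])[NH:2]O`, the bond N2-N8 has to be made and the bond N2-C6 has to be broken. A nitrogen-nitrogen bond forms, a carbon-nitrogen bond breaks, a carbon-carbon single bond becomes a double bond and a carbon-nitrogen double bond becomes a single bond: this pattern the step shares with the other members of its class, steps that start from one molecule, all from a public data set, all recomputed alike. In the steps of one class the same bonds change and the same ones share an atom; the members have at most 9 non-hydrogen atoms. The reactant is a hydroxamic acid with an imine on its acyl carbon. C6, the carbonyl carbon, holds O3 by a double bond and has single bonds to N2 and C9. N2 bears one hydrogen and a hydroxy group. C9 bears one hydrogen and a double bond to N8, and N8 carries a methyl group and no hydrogen. Four atoms make a chain, N2, C6, C9 and N8, with the two nitrogens at its ends. N2 shifts from C6 to N8, across C9. C6-C9 rises to a double bond and C9-N8 drops to a single bond. At the saddle point N2, C6, C9 and N8 form a ring of four atoms, and O3 lies outside it. The product is a ketene with a hydrazine unit on C9: N8 now bears the methyl group, C9 and N2, C6 has the two neighbours C9 and O3, and N2 has no bond to carbon. Geometries from B3LYP-D3(BJ)/def2-SVP; on them electronic energies in the gas phase, barriers from the minimum at the reactant end of the path. At B3LYP-D3(BJ)/def2-SVP this step's barrier is 71.2 kcal/mol, at ωB97M-V/def2-TZVP 73.5 kcal/mol: a move by +2.3 kcal/mol. Eight of ten of the 67 steps of its class computed alike show a move between -0.9 kcal/mol and +4.8 kcal/mol, with a median of +2.0 kcal/mol: this step lies inside that span. The class's median move, +2.0 kcal/mol, is smaller than the allowance, so it is the allowance that counts; what carries over to a next step computed alike is the barrier at B3LYP-D3(BJ)/def2-SVP plus the class's median, with an allowance of 2.9 kcal/mol, as an estimate of the barrier at ωB97M-V/def2-TZVP: the sum lay that near in eight of ten or more of the steps counted. This step's own barriers, 71.2 kcal/mol at B3LYP-D3(BJ)/def2-SVP and 73.5 kcal/mol at ωB97M-V/def2-TZVP, differ by 2.3 kcal/mol; the sum with the median, 73.2 kcal/mol, is 0.3 kcal/mol off, within the allowance. This step is itself among the 67 steps counted.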